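What sits on the reacting atoms, before anything is computed? The reaction as drawn is `Cl[C:9]([CH:1]=[CH2:3])=[CH2:5].O=C1CC[CH:6]=[C:2]1Br>>O=C1CC[C@H:6]2[CH2:3][CH:1]=[C:9](Cl)[CH2:5][C@@:2]12Br`. In `[CH2:3]=[CH:1][C:9](=[CH2:5])Cl`, C9 bears the chlorine, while C3 and C5 are bare methylene ends. In `O=C1CC[CH:6]=[C:2]1Br`, C2 bears the bromine and stands next to the carbonyl carbon, while C6 bears one hydrogen and joins a ring methylene. That ring is five-membered. Two bonds form, C3-C6 and C5-C2. C3-C1, C9-C5 and C6-C2 each drop to a single bond, and C1-C9 rises to a double bond.

As drawn, from left to right, this step is a Diels-Alder reaction.

What could one infer from these structures alone? The forecaster reasoned that the conjugated carbonyl and the bromine activate the C6-C2 double bond. It thought the chlorine would only slightly deactivate the diene. The forecaster argued that the regiochemistry as drawn would lack the best orbital match. The bond to C2 should be costly since that carbon would end up bearing bromine, the carbonyl and two carbons. The barrier was thus expected to stand somewhat above that of a plain diene and enone. For the energy released, the forecaster reasoned that turning two pi bonds into two new single bonds should bring a strong gain. It expected the new quaternary centre and the lost enone conjugation to temper that gain.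

A sceptic first asks what is being counted: what follows is electronic energy at ωB97M-V/def2-TZVP on geometries from B3LYP-D3(BJ)/def2-SVP in the gas phase wherever nothing else is named, with each barrier counted from the separated molecules. The path computed for this step runs through the exo saddle point, though the endo one is lower in energy.

How high is the climb, and what does it owe to the choice of level? With the saddle point and the minima on both sides kept as optimised at B3LYP-D3(BJ)/def2-SVP, the barrier in electronic energy above the separated molecules in the gas phase comes to 16.0 kcal/mol at B3LYP-D3(BJ)/def2-SVP, 22.3 kcal/mol at M06-2X/def2-TZVP, 20.6 kcal/mol at ωB97X-D/def2-SVP and 22.7 kcal/mol at ωB97M-V/def2-TZVP. The blind forecast of 23.0 kcal/mol for the barrier in electronic energy above the separated molecules at ωB97M-V/def2-TZVP//B3LYP-D3(BJ)/def2-SVP in the gas phase came out 0.3 kcal/mol too high, which counts as a hit.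

How far does each other level stand from the one that supplied the geometries? Set against B3LYP-D3(BJ)/def2-SVP, M06-2X/def2-TZVP//B3LYP-D3(BJ)/def2-SVP raises the barrier, counted from the separated molecules, by 6.3 kcal/mol, both in electronic energy in the gas phase. For the remaining level, set against B3LYP-D3(BJ)/def2-SVP, ωB97X-D/def2-SVP//B3LYP-D3(BJ)/def2-SVP raises the barrier, counted from the separated molecules, by 4.6 kcal/mol, both in electronic energy in the gas phase.

And where does the step lead? The path ends with a reaction energy in electronic energy between the minima at the two ends of the path at ωB97M-V/def2-TZVP//B3LYP-D3(BJ)/def2-SVP in the gas phase that comes to -42.1 kcal/mol. The geometry's own level reports a reaction energy in electronic energy between the minima at the two ends of the path at B3LYP-D3(BJ)/def2-SVP in the gas phase that comes to -39.7 kcal/mol. The calculation also has a reaction energy in electronic energy between the separate, relaxed molecules of the two sides at ωB97M-V/def2-TZVP//B3LYP-D3(BJ)/def2-SVP in the gas phase that comes to -45.0 kcal/mol. The blind forecast of -33.0 kcal/mol for the reaction energy in electronic energy between the separate, relaxed molecules of the two sides at ωB97M-V/def2-TZVP//B3LYP-D3(BJ)/def2-SVP in the gas phase came out 12.0 kcal/mol too high.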